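`C[C@@H:9]1[C:3](c2ccoc2)=[CH:4][CH2:8][S:1]1(=O)=O`

Two bonds have to break, C9-S1 and C8-S1, and no bond forms between atoms that were apart. Three further bonds change their order as the ring opens. C9-C3 rises to a double bond, C4-C8 rises to a double bond, and C3-C4 drops to a single bond. The starting structure `C[C@@H:9]1[C:3](c2ccoc2)=[CH:4][CH2:8][S:1]1(=O)=O` is a five-membered ring of one sulfur and four carbons, with two oxygens on the sulfur. In this ring C9 carries a methyl group and C3 carries a furan ring, while C8 carries two hydrogens. Loss of S1 with its two oxygens releases sulfur dioxide, `O=S=O`, and leaves an open chain of four carbons, C9, C3, C4 and C8, with two double bonds.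

Both paths carry these bond changes, and the fork lies in the arrangement about the new C9-C3 double bond. The E-alkene path, `C[C@@H:9]1[C:3](c2ccoc2)=[CH:4][CH2:8][S:1]1(=O)=O>>C/[CH:9]=[C:3](/c1ccoc1)[CH:4]=[CH2:8].O=[S:1]=O`, leads to `[CH2:8]=[CH:4]/[C:3](=[CH:9]\C)c1ccoc1`, in which the methyl group on C9 and the furan ring on C3 stand on opposite sides of that double bond. The Z-alkene path, `C[C@@H:9]1[C:3](c2ccoc2)=[CH:4][CH2:8][S:1]1(=O)=O>>C/[CH:9]=[C:3](\c1ccoc1)[CH:4]=[CH2:8].O=[S:1]=O`, leads to `C=C/C(=C/C)c1ccoc1`, in which these two groups stand on one side. Neither name alters the list of atoms involved, and the questions are the same for both. How high is each barrier? How do the two sets of products compare in energy? At each transition state, which of the two carbon-sulfur bonds has moved further, and how evenly do the two move?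

The heights come next, and for them what follows is electronic energy at ωB97M-V/def2-TZVP on geometries from B3LYP-D3(BJ)/def2-SVP in the gas phase wherever nothing else is named, with each barrier counted from the reactant at its lowest located minimum. Set side by side, from the E-alkene path to the Z-alkene path the barrier in electronic energy above the reactant at its lowest located minimum at ωB97M-V/def2-TZVP//B3LYP-D3(BJ)/def2-SVP in the gas phase goes down by 4.1 kcal/mol, from 38.5 kcal/mol to 34.4 kcal/mol. In the calculation, the Z-alkene path is favoured over the E-alkene path, of the paths computed.

The ends of the two paths are the next point of comparison, with the diene and sulfur dioxide apart from each other. For these separated products, the reaction energy in electronic energy between the separate, relaxed molecules of the two sides at ωB97M-V/def2-TZVP//B3LYP-D3(BJ)/def2-SVP in the gas phase on the E-alkene path, 20.6 kcal/mol, and that on the Z-alkene path, 20.0 kcal/mol, are about the same.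

The two saddle points remain to be examined, and describing them needs a measure of bond change: by bond order is meant the Wiberg bond order in the IAO basis, by charge the IAO charge, at B3LYP-D3(BJ)/def2-SVP. Where does each saddle point lie along its path? As the calculation places them, the transition state is central in both paths. How far have the breaking bonds and the two ring carbons that lose the sulfur changed? Here the two paths are about the same in the mean share of their change in bond order that the two breaking bonds have made, the charge on C9 and the charge on C8, all at the transition state.

The two carbon-sulfur bonds are different in kind, with C9 bearing the methyl group and C8 bearing two hydrogens. Which of them has moved further on each path? For the E-alkene path, at the E-alkene transition state, C9-S1 is less advanced than C8-S1. Turning to the other isomer, C8-S1 is further along than C9-S1 at the Z-alkene transition state.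

How evenly do the two breaking bonds share the change? The optimised saddle points show a synchronicity of 0.78 at the E-alkene transition state, beside a synchronicity of 0.83 at the Z-alkene transition state.

The departing sulfur offers one more contrast. What charge does S1 hold at each saddle point? The charge on S1 at the E-alkene transition state, 1.49 e, is more negative than that at the Z-alkene transition state, 1.52 e.

The two barriers can be set side by side once again. The barrier in electronic energy above the reactant at its lowest located minimum at B3LYP-D3(BJ)/def2-SVP in the gas phase on the E-alkene path, 23.5 kcal/mol, is higher than that on the Z-alkene path, 21.3 kcal/mol.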